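Which groups sit on or next to the reacting atoms in `CS(=O)(=O)[C:1]([CH:4]=[CH2:7])=[CH2:3].N#C[C:9]#[C:2]C#N>>CS(=O)(=O)[C:1]1=[CH:4][CH2:7][C:9](C#N)=[C:2](C#N)[CH2:3]1`? C1 carries a methylsulfonyl group, a sulfur with two oxygens and a methyl group on it, and C9 and C2 each carry a cyano group. C3, C4 and C7 carry hydrogens alone: two on C3, one on C4 and two on C7. The step drawn here, read from left to right, is a Diels-Alder reaction with an alkyne as the dienophile.

What are the two molecules? The diene is a chain of four carbons, C3, C1, C4 and C7, with double bonds at C1-C3 and C7-C4 and a single bond, C4-C1, between them. C1 and C4 are its inner carbons, and C3 and C7 are its methylene ends. The dienophile has one carbon-carbon triple bond, C9-C2, with a cyano group at each end of it.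

Which bonds are new? Two bonds form, and each joins an end of the diene to a carbon of the alkyne: C7-C9 forms, and C3-C2 forms.

Which of the existing bonds change? C1-C3 drops to a single bond, and C7-C4 drops to a single bond. C4-C1 rises to a double bond. C9-C2, triple in the reactant, is a double bond in the product. The carbon-sulfur bond and the bonds to the cyano groups are drawn the same on both sides.

What is new in the product? It has a six-membered carbon ring, closed by the two new bonds. Its double bonds lie at C4-C1 and C9-C2, the methylsulfonyl group and both cyano groups stand on ring atoms, and C3 and C7 are ring methylene carbons.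

Counted from the separated molecules: electronic energies, gas phase, geometries from B3LYP-D3(BJ)/def2-SVP throughout. From B3LYP-D3(BJ)/def2-SVP to B3LYP-D3(BJ)/def2-TZVP this step's barrier goes from 11.7 kcal/mol to 12.6 kcal/mol: by +0.9 kcal/mol. In its class, 78 steps computed alike, the same change comes to +2.5 kcal/mol in the median and to between +1.6 kcal/mol and +3.1 kcal/mol in eight of ten: this step lies under the lower end of that span. For a next step of this class computed alike: add the class's median to the barrier at B3LYP-D3(BJ)/def2-SVP and allow for 0.9 kcal/mol: so near the sum came to the barrier at B3LYP-D3(BJ)/def2-TZVP in eight of ten or more of these steps. This step's own sum, 14.2 kcal/mol, misses its barrier at B3LYP-D3(BJ)/def2-TZVP by 1.6 kcal/mol: more than the allowance.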